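In `C=[C:8]=[C:2](C)[CH:4](N)[CH:9]=O>>C=[C:8]([CH:9]=O)/[C:2](C)=[CH:4]\N` the bond to make is C8-C9 and the bond to break is C9-C4. Steps of two public data sets, computed anew, with the same pattern of forming, breaking and order-changing bonds between the same elements make up its class.

The reactant `C=[C:8]=[C:2](C)[CH:4](N)[CH:9]=O` is an allene carrying an aldehyde one carbon away from its end. The three allene carbons run from a methylene end through C8 to C2. C8 is the central carbon, double-bonded on both sides, and it bears no hydrogen. C2 is the other end of the allene; it bears a methyl group and has a single bond to C4. C4 has four single bonds: to C2, to C9, to an amino group and to one hydrogen. C9 is the aldehyde carbon, with its own hydrogen and its double bond to oxygen. As drawn, the molecule has no ring.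

The step carries the formyl group, C9 with its hydrogen and its oxygen, from C4 over to C8. These two carbons stand two bonds apart, with C2 between them. C9-C4 breaks and C8-C9 forms in the same step. At the saddle point the reacting atoms C8, C2, C4 and C9 form a ring of four atoms. C2-C4 rises to a double bond, and C8-C2 drops to a single bond. The carbon-oxygen double bond of the aldehyde is untouched, and no hydrogen changes its place.

The product `C=[C:8]([CH:9]=O)/[C:2](C)=[CH:4]\N` is an open-chain diene with two new features: C8 now bears the formyl group beside its double bond to the methylene end, and C4, with its amino group and one hydrogen, is now double-bonded to C2, which keeps its methyl group.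

Electronic energies in the gas phase, barriers from the minimum at the reactant end of the path; both levels on geometries from B3LYP-D3(BJ)/def2-SVP. The barrier of this step: 51.5 kcal/mol at M06-2X/def2-TZVP; 53.1 kcal/mol at ωB97M-V/def2-TZVP; the move, +1.6 kcal/mol. Of its class 808 steps are computed alike: for them that move has a median of +0.4 kcal/mol, and eight of ten lie between -1.1 kcal/mol and +2.2 kcal/mol: this step lies inside that span. The class's median move, +0.4 kcal/mol, is small: what counts on a next step of this class computed alike is the allowance: the barrier at M06-2X/def2-TZVP with the median added came within 1.8 kcal/mol of the barrier at ωB97M-V/def2-TZVP in eight of ten or more of these steps. This step's own sum, 51.9 kcal/mol, misses its barrier at ωB97M-V/def2-TZVP by 1.2 kcal/mol: within the allowance; taken as it is, the barrier at M06-2X/def2-TZVP misses that at ωB97M-V/def2-TZVP by 1.6 kcal/mol; this step is itself among the 808 steps counted.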